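`O=[N+]([O-])c1ccc(C[C:6]#[CH:4])cc1.C[S:1][OH:3]`

C6 of the alkyne carries a methylene group, and that methylene leads to a benzene ring with a nitro group in the para position. C4, the other end of the triple bond, carries one hydrogen. In the other molecule S1 carries a methyl group and O3, and O3 carries H3. The reaction as drawn is `O=[N+]([O-])c1ccc(C[C:6]#[CH:4])cc1.C[S:1][OH:3]>>C[S@:1]([C:6](Cc1ccc([N+](=O)[O-])cc1)=[CH2:4])=[O:3]`.

Reading the two sides against each other, two bonds form, C4-H3 and C6-S1, and O3-H3 breaks. S1 keeps its methyl group and O3 on both sides.

The step drawn here, read from left to right, is a syn addition of a sulfenic acid to an alkyne over five centres, giving the vinyl sulfoxide.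

How high is the barrier of this step, and how many numbers can stand for one saddle point?

Unless something else is named, barriers are counted from the separated molecules and given in electronic energy, in the gas phase, at ωB97M-V/def2-TZVP//B3LYP-D3(BJ)/def2-SVP. On that footing the step has a barrier of 11.3 kcal/mol in electronic energy above the separated molecules at ωB97M-V/def2-TZVP//B3LYP-D3(BJ)/def2-SVP in the gas phase.

What becomes of this number as further terms enter? Zero-point energy comes in next, and the calculation places the step at a barrier of 10.1 kcal/mol in electronic energy with zero-point energy above the separated molecules at ωB97M-V/def2-TZVP//B3LYP-D3(BJ)/def2-SVP in the gas phase. As a shift, the barrier, counted from the separated molecules, falls by 1.2 kcal/mol when electronic energy with zero-point energy takes the place of electronic energy at B3LYP-D3(BJ)/def2-SVP in the gas phase.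

The enthalpy of activation is the heat content of the saddle point minus that of the separated molecules, with zero-point and thermal terms included. For this step the figure is a barrier of 9.3 kcal/mol in enthalpy above the separated molecules at ωB97M-V/def2-TZVP//B3LYP-D3(BJ)/def2-SVP in the gas phase. As a shift, the barrier, counted from the separated molecules, falls by 2.0 kcal/mol when enthalpy takes the place of electronic energy at B3LYP-D3(BJ)/def2-SVP in the gas phase.

And in free energy? The harmonic treatment gives a barrier of 23.1 kcal/mol in free energy (harmonic, 1 atm) above the separated molecules at ωB97M-V/def2-TZVP//B3LYP-D3(BJ)/def2-SVP in the gas phase. As a shift, the barrier, counted from the separated molecules, rises by 11.8 kcal/mol when free energy (harmonic, 1 atm) takes the place of electronic energy at B3LYP-D3(BJ)/def2-SVP in the gas phase.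

What does the treatment of the low modes do? Here the step has a barrier of 23.8 kcal/mol in free energy (low modes after Grimme, 1 atm) above the separated molecules at ωB97M-V/def2-TZVP//B3LYP-D3(BJ)/def2-SVP in the gas phase. As a shift, the barrier, counted from the separated molecules, rises by 12.5 kcal/mol when free energy (low modes after Grimme, 1 atm) takes the place of electronic energy at B3LYP-D3(BJ)/def2-SVP in the gas phase.

What does the standard state do? The harmonic figure becomes a barrier of 21.2 kcal/mol in free energy (harmonic, 1 M) above the separated molecules at ωB97M-V/def2-TZVP//B3LYP-D3(BJ)/def2-SVP in the gas phase. The figure with treated low modes becomes a barrier of 21.9 kcal/mol in free energy (low modes after Grimme, 1 M) above the separated molecules at ωB97M-V/def2-TZVP//B3LYP-D3(BJ)/def2-SVP in the gas phase.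

What happens when the structures stay and the method of the energy is replaced? Level after level on the same structures (the saddle point and the minima on both sides, from B3LYP-D3(BJ)/def2-SVP), the barrier in electronic energy above the separated molecules in the gas phase reads 5.1 kcal/mol at B3LYP-D3(BJ)/def2-SVP, 5.3 kcal/mol at B3LYP-D3(BJ)/6-31G(d), 7.1 kcal/mol at B3LYP-D3(BJ)/def2-TZVP, 11.1 kcal/mol at M06-2X/6-31G(d) and 11.3 kcal/mol at ωB97M-V/def2-TZVP. Taken one by one, set against B3LYP-D3(BJ)/def2-SVP, B3LYP-D3(BJ)/6-31G(d)//B3LYP-D3(BJ)/def2-SVP moves the barrier, counted from the separated molecules, by 0.2 kcal/mol: the two values count as about the same; both barriers are in electronic energy in the gas phase. Next, set against B3LYP-D3(BJ)/def2-SVP, B3LYP-D3(BJ)/def2-TZVP//B3LYP-D3(BJ)/def2-SVP raises the barrier, counted from the separated molecules, by 2.0 kcal/mol; both barriers are in electronic energy in the gas phase. Then, set against B3LYP-D3(BJ)/def2-SVP, M06-2X/6-31G(d)//B3LYP-D3(BJ)/def2-SVP raises the barrier, counted from the separated molecules, by 6.0 kcal/mol; both barriers are in electronic energy in the gas phase.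

What does a surrounding continuum do to the climb? For one solvent, at B3LYP-D3(BJ)/def2-SVP, in electronic energy, a conductor-like polarizable continuum model of acetonitrile in place of the gas phase raises the barrier, counted from the separated molecules, by 2.9 kcal/mol. With the other model of that solvent, at B3LYP-D3(BJ)/def2-SVP, in electronic energy, the SMD (solvation model based on density) continuum model of acetonitrile in place of the gas phase raises the barrier, counted from the separated molecules, by 2.9 kcal/mol. Turning to the second solvent, at B3LYP-D3(BJ)/def2-SVP, in electronic energy, a conductor-like polarizable continuum model of toluene in place of the gas phase raises the barrier, counted from the separated molecules, by 1.7 kcal/mol. With its other model, at B3LYP-D3(BJ)/def2-SVP, in electronic energy, the SMD (solvation model based on density) continuum model of toluene in place of the gas phase raises the barrier, counted from the separated molecules, by 2.0 kcal/mol.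

Where does the step lead? It leads to the vinyl sulfoxide `C=C(Cc1ccc([N+](=O)[O-])cc1)[S@@](C)=O`. The step has a reaction energy that comes to -16.6 kcal/mol in electronic energy between the minima at the two ends of the path at B3LYP-D3(BJ)/def2-SVP in the gas phase. It also has a reaction energy that comes to -23.3 kcal/mol in electronic energy between the minima at the two ends of the path at ωB97M-V/def2-TZVP//B3LYP-D3(BJ)/def2-SVP in the gas phase.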